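How high is the barrier of the step `[C@@H:1]1(CCC)OC([C@H]1CCCCc1ccccc1)=O.c1ccc2c(c1)C(=O)[N:5]([O:9])C2=O>>C([C:1]1OC(=O)[C@H]1CCCCc1ccccc1)CC.C1([N:5]([OH:9])C(=O)c2ccccc21)=O`, and how long are C1-H1 and H1-O9 at its transition state?

The forecaster reasoned that the oxygen-centred radical would abstract H1 from C1. In kind, the step is a hydrogen atom transfer to the phthalimide N-oxyl radical.

The forecaster judged the driving force to be unfavourable. It reasoned that the oxygen-hydrogen bond formed in the hydroxy imide would be relatively weak because the imide radical should be stabilised by delocalisation over nitrogen and oxygen. The forecaster thought that the oxygen beside C1 would help only modestly because its lone pair should be largely committed to the ester group. It reasoned that the four-membered ring would resist the flattening at C1 and that the s character of the exocyclic bonds would strengthen C1-H1 somewhat. The propyl group should add a little stabilisation. The forecaster concluded that the step would be endothermic.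

Polar effects were not expected to help much. The forecaster argued that the electrophilic oxyl radical would prefer hydridic hydrogens and that H1 would be only moderately hydridic. The forecaster judged the barrier from these points.

Because the step was expected to be endothermic, the transition state should be somewhat product-like. The forecaster reasoned that H1 would have moved past the midpoint and that the oxygen-hydrogen distance would stay the shorter of the two because that bond should be intrinsically shorter.

Energies are gas-phase electronic energy, measured from the two partners' complex. A neural network potential named OrbMol v2 gave energies and geometries. The potential was trained to match ωB97M-V with def2-TZVPD. Each electronic energy carries a correction from a small network trained on like steps at the potential's target DFT level.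

The calculation assigns the step a 17.8 kcal/mol reaction energy between the minima at either end, with the products together as one complex. The step has a 25.0 kcal/mol barrier. The blind forecast of 17.0 kcal/mol for the barrier lies 8.0 kcal/mol under the calculated value. The barrier is counted from a single arrangement and conformer of the partners, and a lower one is not ruled out.

Now the geometry. For the imide, the optimised structures have N5-O9 measuring 1.25 Å at the path's start, N5-O9 at 1.33 Å at the saddle and N5-O9 at 1.36 Å at the path's end.

On the carbon side, the calculation returns C1-H1 at 1.09 Å at the path's reactant end and C1-H1 at 1.35 Å at the saddle. The forecast of 1.31 Å for C1-H1 is 0.04 Å shorter than the calculated value.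

The oxygen side shows H1-O9 measuring 0.98 Å at the product end and H1-O9 at 1.18 Å at the transition state. The forecast of 1.21 Å for H1-O9 is 0.03 Å longer than the calculated value. Zero-point energy is missing from the electronic energies, and a hydrogen moves in this step.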